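Let us put the two partners on the board and read them carefully. On the left we have `CC(C)(C)/[CH:8]=[N+:7](/C)[O-:9]`: C8 carries a tert-butyl group and a hydrogen, N7 beside it carries a methyl group and the formal positive charge, and O9 on the far side of N7 carries the formal negative charge and no other group. On the right we have `C[CH:1]=[CH2:3]`: C1 carries a methyl group, C3 is a plain methylene end, and the double bond C1-C3 joins them.

The chain C8, N7, O9 offers two ends, and the alkene offers two ends, so they can pair up in two ways. Two bonds form in either case, and they close a five-membered ring with N7 in it. In one pairing, drawn as `CC(C)(C)/[CH:8]=[N+:7](/C)[O-:9].C[CH:1]=[CH2:3]>>CC(C)(C)[C@@H:8]1[N:7](C)[O:9][CH2:3][C@@H:1]1C`, C8-C1 forms and O9-C3 forms. In the other, drawn as `CC(C)(C)/[CH:8]=[N+:7](/C)[O-:9].C[CH:1]=[CH2:3]>>CC(C)(C)[C@H:8]1[N:7](C)[O:9][C@@H:1](C)[CH2:3]1`, C8-C3 forms and O9-C1 forms. Within a pairing the bonds are the same, and the paths there go by name, endo or exo. That makes four paths: the exo substituted carbon at oxygen path and the endo substituted carbon at oxygen path in the second pairing, the exo substituted carbon at carbon path and the endo substituted carbon at carbon path in the first.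

What would one expect from the drawings alone? The forecaster reasoned that C8 approaching C1 would press the tert-butyl group against the methyl group of the alkene, and that C8 approaching C3 would avoid this. It reasoned that O9 would be the more nucleophilic end, and that C1 would best tolerate developing positive character. The forecaster expected that both substituted carbon at oxygen paths would lie below both substituted carbon at carbon paths. The forecaster judged that a plain methyl group would offer nothing to compensate for an endo arrangement, and that exo would lie below endo in each pairing. The forecaster expected that the barriers would rise from the exo substituted carbon at oxygen path through the endo substituted carbon at oxygen path and the exo substituted carbon at carbon path to the endo substituted carbon at carbon path.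

Unless the sentence names something else, read every energy as electronic energy at ωB97M-V/def2-TZVP on geometries from B3LYP-D3(BJ)/def2-SVP in the gas phase and every barrier as measured from the separated molecules. The blind forecast that the barriers would rise in the order the exo substituted carbon at oxygen path, the endo substituted carbon at oxygen path, the exo substituted carbon at carbon path and the endo substituted carbon at carbon path does not hold: in rising order of the barrier in electronic energy above the separated molecules at ωB97M-V/def2-TZVP//B3LYP-D3(BJ)/def2-SVP in the gas phase: the exo substituted carbon at oxygen path, 17.1 kcal/mol, and the endo substituted carbon at oxygen path, 17.3 kcal/mol, about the same; the endo substituted carbon at carbon path, 19.0 kcal/mol; the exo substituted carbon at carbon path, 24.3 kcal/mol.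

Now we take the paths in turn. We begin with the two substituted carbon at oxygen paths: the barrier in electronic energy above the separated molecules at ωB97M-V/def2-TZVP//B3LYP-D3(BJ)/def2-SVP in the gas phase of the endo substituted carbon at oxygen path and that of the exo substituted carbon at oxygen path lie 0.2 kcal/mol apart, which counts as about the same. The exo substituted carbon at oxygen path and the endo substituted carbon at oxygen path lie too close to name a winner. Next on the board, the barrier in electronic energy above the separated molecules at ωB97M-V/def2-TZVP//B3LYP-D3(BJ)/def2-SVP in the gas phase of the endo substituted carbon at carbon path lies 1.9 kcal/mol above that of the exo substituted carbon at oxygen path. Alongside it goes the remaining comparison: the barrier in electronic energy above the separated molecules at ωB97M-V/def2-TZVP//B3LYP-D3(BJ)/def2-SVP in the gas phase of the exo substituted carbon at carbon path lies 7.2 kcal/mol above that of the exo substituted carbon at oxygen path.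

Now we ask what the four transition states look like, and how far the new bonds have come. As our convention for that, bond orders are Wiberg bond orders in the IAO basis, at B3LYP-D3(BJ)/def2-SVP. The transition state is early in all four paths. We write down the two forming bonds of each path in turn. C8-C3 has covered 38% of the way to its product bond order at the transition state of the exo substituted carbon at oxygen path, and O9-C1 has covered 33% of the way to its product bond order. Then comes the same pair of bonds under the other name: C8-C3 has covered 39% of the way to its product bond order at the transition state of the endo substituted carbon at oxygen path, and O9-C1 has covered 33% of the way to its product bond order. The other pairing joins C8 to C1 and O9 to C3. Here C8-C1 has covered 41% of the way to its product bond order at the transition state of the endo substituted carbon at carbon path, and O9-C3 has covered 36% of the way to its product bond order. We finish this column with C8-C1 has covered 41% of the way to its product bond order at the transition state of the exo substituted carbon at carbon path, and O9-C3 has covered 38% of the way to its product bond order. C8-C1 and O9-C3 are about equally far along at the transition state of the exo substituted carbon at carbon path.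

Another number for each path is the synchronicity. The two substituted carbon at oxygen paths show a synchronicity of 0.92 at the transition state of the exo substituted carbon at oxygen path and a synchronicity of 0.92 at the transition state of the endo substituted carbon at oxygen path. The two substituted carbon at carbon paths come to a synchronicity of 0.93 at the transition state of the endo substituted carbon at carbon path and a synchronicity of 0.96 at the transition state of the exo substituted carbon at carbon path.

Now the reaction energies. In rising order of the reaction energy in electronic energy between the separate, relaxed molecules of the two sides at ωB97M-V/def2-TZVP//B3LYP-D3(BJ)/def2-SVP in the gas phase: the exo substituted carbon at oxygen path, -35.1 kcal/mol, and the endo substituted carbon at oxygen path, -34.5 kcal/mol, about the same; the endo substituted carbon at carbon path, -32.2 kcal/mol; the exo substituted carbon at carbon path, -26.8 kcal/mol. Does the reaction energy go along with the barrier here? Among the four paths, in every pair that differs in both, the lower barrier in electronic energy above the separated molecules at ωB97M-V/def2-TZVP//B3LYP-D3(BJ)/def2-SVP in the gas phase goes with the lower reaction energy between the separate, relaxed molecules of the two sides.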